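In `CCO/[CH:6]=[CH:9]/[CH2:3][B:7](Cl)Cl>>CCO[C@@H:6]([CH:9]=[CH2:3])[B:7](Cl)Cl`, B7-C6 forms and B7-C3 breaks. Boron leaves the methylene end C3 and binds C6, the carbon that carries the ethoxy group. C9 stands between these two carbons: C3-C9 rises to a double bond and C9-C6 drops to a single bond, as the drawn structures show. The two chlorines stay on boron. As drawn, from left to right, this step is a 1,3-borotropic shift of an allylboron compound.

How high is the saddle point that links the two structures? And when a review quotes the barrier of this step, which of the possible numbers does it mean? One saddle point can be quoted in several ways, all of them correct. The convention comes first. Unless something else is named, barriers are counted from the reactant at its lowest located minimum and given in electronic energy, in the gas phase, at ωB97M-V/def2-TZVP//B3LYP-D3(BJ)/def2-SVP.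

On this footing the calculation gives a 27.0 kcal/mol barrier above the reactant at its lowest located minimum, in electronic energy at ωB97M-V/def2-TZVP//B3LYP-D3(BJ)/def2-SVP in the gas phase. The first move away from the bare electronic energy brings in the vibrations at their zero point. Here the computed climb stands as a 26.7 kcal/mol barrier above the reactant at its lowest located minimum, in electronic energy with zero-point energy at ωB97M-V/def2-TZVP//B3LYP-D3(BJ)/def2-SVP in the gas phase. Enthalpy comes next, with a 26.0 kcal/mol barrier above the reactant at its lowest located minimum, in enthalpy at ωB97M-V/def2-TZVP//B3LYP-D3(BJ)/def2-SVP in the gas phase. Harmonic vibrations then lead to a 29.1 kcal/mol barrier above the reactant at its lowest located minimum, in free energy (harmonic, 1 atm) at ωB97M-V/def2-TZVP//B3LYP-D3(BJ)/def2-SVP in the gas phase.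

The treatment of low modes after Grimme gives each vibration an entropy between that of a harmonic oscillator and that of a free rotor, closer to the rotor the softer the vibration, while zero-point energy and enthalpy stay harmonic. With that treatment the saddle point carries a 28.0 kcal/mol barrier above the reactant at its lowest located minimum, in free energy (low modes after Grimme, 1 atm) at ωB97M-V/def2-TZVP//B3LYP-D3(BJ)/def2-SVP in the gas phase.

The standard state is the last choice among the kinds of energy. For harmonic vibrations, the alternative gives a 29.1 kcal/mol barrier above the reactant at its lowest located minimum, in free energy (harmonic, 1 M) at ωB97M-V/def2-TZVP//B3LYP-D3(BJ)/def2-SVP in the gas phase. For the low modes after Grimme, it gives a 28.0 kcal/mol barrier above the reactant at its lowest located minimum, in free energy (low modes after Grimme, 1 M) at ωB97M-V/def2-TZVP//B3LYP-D3(BJ)/def2-SVP in the gas phase. The level that supplied the geometries speaks to the same choices. At B3LYP-D3(BJ)/def2-SVP in the gas phase, free energy (harmonic, 1 atm) in place of electronic energy raises the barrier, counted from the reactant at its lowest located minimum, by 2.1 kcal/mol. At B3LYP-D3(BJ)/def2-SVP in the gas phase, free energy (low modes after Grimme, 1 atm) in place of electronic energy moves the barrier, counted from the reactant at its lowest located minimum, by 1.0 kcal/mol: the two values count as about the same.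

From where is the barrier counted? This step has one reactant and no partner, and so far the zero has been that reactant at its lowest located minimum. The path of the step also begins at a minimum, which is a starting point of its own. That zero yields a 24.8 kcal/mol barrier above the minimum at the reactant end of the path, in electronic energy at ωB97M-V/def2-TZVP//B3LYP-D3(BJ)/def2-SVP in the gas phase.

What remains is the end of the path, the product `C=C[C@H](OCC)B(Cl)Cl`. The step shows a reaction energy of 8.8 kcal/mol between the minima at the two ends of the path, in electronic energy at B3LYP-D3(BJ)/def2-SVP in the gas phase. It shows a reaction energy of 7.8 kcal/mol between the minima at the two ends of the path, in electronic energy at ωB97M-V/def2-TZVP//B3LYP-D3(BJ)/def2-SVP in the gas phase.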